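`C[C:8]#[N+:3][CH2-:6].CC(C)(C)[C:1]#[CH:2]>>CC(C)(C)[C:1]1=[CH:2][CH2:6][N:3]=[C:8]1C`

`C[C:8]#[N+:3][CH2-:6].C[Si](C)(C)[C:1]#[CH:2]>>C[Si](C)(C)[C:1]1=[CH:2][CH2:6][N:3]=[C:8]1C`

The two reactions shown share their class: either one, taken from left to right as drawn, is a 1,3-dipolar cycloaddition of a nitrile ylide to an alkyne.

The tert-butyl member and the trimethylsilyl member start from one and the same nitrile ylide: C8, which carries a methyl group, is triple-bonded to N3, and N3 is joined to a methylene end, C6. N3 carries a formal plus charge and C6 a formal minus charge. The partner on the left-hand side is an alkyne in each case, with a hydrogen on C2 and the varied group on C1. On the right-hand side each member has a single molecule, a five-membered ring built from C1, C2, C6, N3 and C8. Two bonds form, C8-C1 and C6-C2, and none breaks. C1-C2 is a triple bond on the left and a double bond in the ring. The triple bond of the ylide is a double bond in the ring, and the formal charges are gone. The one group changed is the substituent on C1: a tert-butyl group, attached through its central carbon, in the tert-butyl member, and a trimethylsilyl group, attached through silicon, in the trimethylsilyl member. On both sides it sits directly on C1, an alkyne carbon on the left and a ring carbon on the right, and C1 is an atom whose bonds change.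

Only the medium changes; the reaction energies stay electronic and at B3LYP-D3(BJ)/def2-SVP; either member's reaction energy is a difference between the separate, relaxed molecules of the two sides: right-hand side less left-hand side; in the solvent model no structure is relaxed again: reactants and products stand as optimised in the gas phase; lower means more negative or less positive, and a lower member is named only where the two differ by more than 1.0 kcal/mol.

The reaction energies in the gas phase are -91.0 kcal/mol (the tert-butyl member) and -87.6 kcal/mol (the trimethylsilyl member): the tert-butyl member is lower in reaction energy by 3.4 kcal/mol.

For the reaction energy in a conductor-like polarizable continuum model of acetonitrile the calculation returns -90.1 kcal/mol for the tert-butyl member and -86.7 kcal/mol for the trimethylsilyl member: a difference of 3.4 kcal/mol, and the tert-butyl member lies lower.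

The difference, the trimethylsilyl member's reaction energy less the tert-butyl member's, is what a formal exchange would cost or give: the trimethylsilyl member's reaction forwards together with the tert-butyl member's backwards.

Between the gas phase and the conductor-like model of acetonitrile the shifts in reaction energy are +0.9 kcal/mol for the tert-butyl member, +0.9 kcal/mol for the trimethylsilyl member: the difference stays at +3.4 kcal/mol, the same to the tenth.

For 330 counted pairs from 305 reactions of the class, this change of medium shifts a reaction energy by 1.0 kcal/mol and the difference within a pair by 0.3 kcal/mol, median sizes; in eight pairs out of ten the difference changes by at most 0.6 kcal/mol; ranking is possible in the gas phase for 193 pairs: in the conductor-like model of acetonitrile the ranking comes out the same in 177, opposite in none, too close to call in 16; this pair was itself counted for the class.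

If a further pair from the class is to be judged, carry the difference in the gas phase over unchanged; eight times out of ten the difference in the conductor-like model of acetonitrile lies within 0.6 kcal/mol of that; the lower member stays the lower in 177 of 193 pairs that can be ranked; a difference changes by 0.3 kcal/mol in the median, a reaction energy on its own shifts by 1.0 kcal/mol: at least twice as much; what is measured is the change of medium, not the error of the continuum model.

The rule holds exactly here: the difference is the same to the tenth at both settings; the ranking is the same both times: the tert-butyl member lies lower in the gas phase and in the conductor-like model of acetonitrile.

How often such an estimate holds was counted on some computed cases of the class; for further cases it may hold less often.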